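`N/[CH:5]=[C:6](\N)O[C:4](O)=[O:3]`

The drawing places an amino group on each end of the double bond between C5 and C6, and a carbonate group on C6, attached there through its ester oxygen: `N/[CH:5]=[C:6](\N)O[C:4](O)=[O:3]>>N[C@@H:5]1[O:3][C@@:4]2(O)O[C@:6]21N`. A carbon-carbon bond forms, a carbon-oxygen bond forms, a carbon-carbon double bond becomes a single bond and a carbon-oxygen double bond becomes a single bond: this pattern the step shares with the other members of its class, steps that start from one molecule, all from a public data set, all recomputed alike. Membership goes by the changing bonds and by which of them share an atom, not by what else the molecule bears; the largest member has 9 non-hydrogen atoms.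

The reactant is a single open-chain molecule. C5 carries one hydrogen beside its amino group, and C6 carries no hydrogen. The ester oxygen joins C6 to C4, and C4 holds a hydroxyl group and the carbonyl oxygen O3. Two new bonds are needed to reach the product: C4-C6 forms and C5-O3 forms. C6-C5 drops to a single bond, and C4-O3 drops to a single bond. The product is bicyclic, with a four-membered ring of C5, O3, C4 and C6 and a three-membered ring of C4, C6 and the former ester oxygen, the two rings sharing the C4-C6 bond. C5 now bears O3 beside its hydrogen and amino group, O3 is a ring oxygen, and C4 and C6 are the two fusion carbons, with the hydroxyl group on C4 and the amino group on C6.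

The geometries come from B3LYP-D3(BJ)/def2-SVP; the barriers, electronic energies in the gas phase, count from the minimum at the reactant end of the path. -2.7 kcal/mol: by so much this step's barrier moves from M06-2X/def2-TZVP, 59.3 kcal/mol, to ωB97M-V/def2-TZVP, 56.6 kcal/mol. Its class, 118 steps computed alike, has a median of -1.8 kcal/mol for that change, with eight of ten from -2.7 kcal/mol to -0.7 kcal/mol: this step lies at the lower edge of that span. Take the barrier at M06-2X/def2-TZVP of a next step computed alike and add the median of its class; the barrier at ωB97M-V/def2-TZVP should lie within 1.1 kcal/mol of that: the sum lay that near in eight of ten or more of the steps counted. If nothing is added, this step's barrier at M06-2X/def2-TZVP is 2.7 kcal/mol off the one at ωB97M-V/def2-TZVP; adding the median gives 57.5 kcal/mol and leaves 0.9 kcal/mol: within the allowance. This step belongs to the 118 steps counted.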